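A: In the drawn reaction, `c1c(Cl)c(-c2oc(cc2)[C@@H](C[CH:5]=[CH2:8])Nc2ccc(Oc3ccc(cc3)Cl)cc2)ccc1.C1([C:1]#[N+:6][O-:9])CCCCC1>>[CH2:8]1[C@H:5]([O:9][N:6]=[C:1]1C1CCCCC1)C[C@@H](Nc1ccc(cc1)Oc1ccc(Cl)cc1)c1ccc(o1)-c1ccccc1Cl`, C8 is a terminal methylene carbon with only hydrogens on it. C5 bears one hydrogen and a methylene link to the stereocentre that holds the amine nitrogen and the furan ring. On the other partner, C1 carries the cyclohexyl ring, and beside it stand N6, formally positive, and O9, formally negative.

B: Which bonds change?

A: C8-C1 forms and C5-O9 forms. C8-C5 turns into a single bond, and C1-N6 drops to a double bond. The reaction is a cycloaddition of a nitrile oxide to a terminal alkene. The product carries a new five-membered ring.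

B: C8 has only hydrogens and C5 has the chain. Do the two alkene carbons stand at the same distance from their new partners at the transition state? Which new bond has come further there, and how much have the bonds inside each partner changed?

A: Take the lengths. The computed structure shows a C8-C1 length of 2.18 Å and C5-O9 at 2.33 Å at the transition state. Beside that picture stand C8-C1 at 1.50 Å at the path's end and C5-O9 at 1.45 Å at the product end.

B: Lengths of different atom pairs are one measure. What do the bond orders say?

A: Here, Wiberg bond orders and charges are from GFN2-xTB. The new bonds stand at C8-C1 with a bond order of 0.26 at the saddle and C5-O9 with a bond order of 0.17. Inside the partners, the calculation yields C8-C5 with a bond order of 1.70, C1-N6 with a bond order of 2.12 and N6-O9 with a bond order of 1.35.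

B: Which partner gives electrons in that structure?

A: The substrate has given up electron density at the saddle point, and the cyclohexyl nitrile oxide has taken up electron density at the transition state.

B: How high is the step?

A: Now the energy: numbers mean gas-phase electronic energy, measured from the isolated molecules. The origin of both geometries and energies is OrbMol v2, which is a neural network potential. The potential approximates ωB97M-V with def2-TZVPD. A small network taught on related steps at the potential's target DFT level corrected both geometries and energies. The computation finds a barrier of 8.5 kcal/mol. The path started from a single starting conformer.

B: And how do the two sides of the drawn reaction compare?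

A: The step comes out with an energy change of -53.3 kcal/mol, between the separated, relaxed molecules of the two sides.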